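The bonds to be made and broken can be named from the labels of the reaction as drawn: `C[C:4]1=[C:7](c2ccccc2F)[CH2:9][C:6](=[O:2])[CH2:8]1>>C[C:4]([C:7](c1ccccc1F)=[CH2:9])=[CH2:8].[C-:6]#[O+:2]`. As drawn, from left to right, this step is a cheletropic loss of carbon monoxide from a cyclic ketone to a diene. The reactant, `C[C:4]1=[C:7](c2ccccc2F)[CH2:9][C:6](=[O:2])[CH2:8]1`, has a five-membered ring of carbon atoms that runs C4, C7, C9, C6, C8 and back to C4. C6 is the carbonyl carbon and carries O2 through a double bond. Its two ring neighbours, C9 and C8, are methylene carbons; each bears two hydrogens and no other substituent. C7-C4 is the carbon-carbon double bond of the ring. C4 carries a methyl group, and C7 carries an ortho-fluorophenyl group, whose fluorine stands on the aryl carbon next to the one attached to C7. No bond within either group changes. Two bonds break, C9-C6 and C8-C6, and these are the two bonds that tie the carbonyl carbon into the ring. No bond forms between atoms that are unconnected in the reactant; every other change is a change of order in a bond already present. C9-C7 rises to a double bond, and C4-C8 rises to a double bond. C7-C4 drops to a single bond. C6-O2 rises to a triple bond, and in the departing molecule, `[C-:6]#[O+:2]`, the drawn formal charges are negative on C6 and positive on O2. The organic product, `C[C:4]([C:7](c1ccccc1F)=[CH2:9])=[CH2:8]`, is an open-chain diene with C8 and C9 as its terminal methylene carbons.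

The geometries come from B3LYP-D3(BJ)/def2-SVP; the barriers, electronic energies in the gas phase, count from the reactant at its lowest located minimum. 57.7 kcal/mol at B3LYP/def2-SVP, 55.8 kcal/mol at B3LYP-D3(BJ)/def2-SVP: this step's barrier moves by -1.9 kcal/mol between the two. Among the 378 steps of its class computed alike the median move is -1.1 kcal/mol; between -1.8 kcal/mol and -0.6 kcal/mol lie eight of ten: this step lies under the lower end of that span. What to allow for on a next step of this class computed alike: 0.7 kcal/mol around the barrier at B3LYP/def2-SVP with the class's median added, as in eight of ten or more of these steps. Held against this step: the sum, 56.6 kcal/mol, lies 0.8 kcal/mol from the barrier at B3LYP-D3(BJ)/def2-SVP, 55.8 kcal/mol: outside the allowance.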